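`O=S(=O)(c1ccccc1)[N:4]=[N+:6]=[N-:2].FC(F)(F)[C:5]#[CH:3]`

The bonds to make are N4-C3 and N2-C5, in this reaction: `O=S(=O)(c1ccccc1)[N:4]=[N+:6]=[N-:2].FC(F)(F)[C:5]#[CH:3]>>O=S(=O)(c1ccccc1)[n:4]1[n:6][n:2][c:5](C(F)(F)F)[cH:3]1`. The step drawn here, read from left to right, is a 1,3-dipolar cycloaddition of an azide to an alkyne.

On the left stands benzenesulfonyl azide, `[N-:2]=[N+:6]=[N:4]S(=O)(=O)c1ccccc1`. Its sulfur carries a phenyl ring, two doubly bonded oxygens and a chain of three nitrogens. N4 is the chain nitrogen bonded to sulfur, N6 is the middle nitrogen with the formal plus charge, and N2 is the end nitrogen with the formal minus charge. Its partner is a terminal alkyne, `[CH:3]#[C:5]C(F)(F)F`. C3 is the alkyne carbon that carries a hydrogen, and C5 is the alkyne carbon that carries the trifluoromethyl group.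

On the right stands a single molecule, `O=S(=O)(c1ccccc1)[n:4]1[cH:3][c:5](C(F)(F)F)[n:2][n:6]1`. Its core is a five-membered ring of three nitrogens and two carbons, and no formal charge is drawn on it. The sulfonyl group on N4 now stands next to C3, the ring carbon with the hydrogen, while the trifluoromethyl group on C5 stands next to N2. No atom leaves, and no bond is gone outright. C3-C5 is a triple bond on the left and a ring bond on the right. N4-N6 and N6-N2 are drawn double in the azide and are ring bonds on the right.

The comparison is of electronic energies in the gas phase; a reaction energy is the difference between the separate, relaxed molecules of the two sides; the geometries come from B3LYP-D3(BJ)/def2-SVP and stay the same at both levels. This step's reaction energy is -66.2 kcal/mol at B3LYP/def2-SVP and -71.9 kcal/mol at B3LYP-D3(BJ)/def2-SVP; the shift is -5.7 kcal/mol. For this class (427 counted steps), the median shift is -6.7 kcal/mol, with eight of ten between -8.2 kcal/mol and -5.3 kcal/mol; this step is among those counted and lies inside that span. Given a further step of the class, the reaction energy at B3LYP-D3(BJ)/def2-SVP is estimated as the one at B3LYP/def2-SVP less 6.7 kcal/mol, allowing 1.5 kcal/mol, that span's farthest reach from its median; the margin tells how well the one level can stand in for the other in this class, not how accurate either is. This step by the rule: -66.2 kcal/mol less 6.7 kcal/mol comes to -72.9 kcal/mol, against -71.9 kcal/mol at B3LYP-D3(BJ)/def2-SVP; the difference, 1.0 kcal/mol, is inside the margin.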